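Let us start with what is drawn on the board. The reactant is `[H]/N=C(/C)CC(N)=O`, with labels `[H]/N=[C:5](/C)[CH2:8][C:1](=O)[NH2:3]`. C5 is the imine carbon: it carries a methyl group, a doubly bonded nitrogen with its own hydrogen, and the methylene carbon C8. C8 is the link between the two ends of the molecule, joined to C5 on one side and to the carbonyl carbon C1 on the other. C1 carries its oxygen and the amino nitrogen N3. On the product side we have `[CH2:8]=[C:1]=O` and `[H]/N=[C:5](/C)[NH2:3]`. So N3 leaves C1 and ends up on C5, and C8 stays with C1. In bonds: C5-N3 forms, C8-C5 breaks, C1-N3 breaks, and C8-C1 rises to a double bond. The reacting atoms C1, N3, C5 and C8 make a ring of four atoms at the transition state.

What would one expect from the drawing alone? The forecaster reasoned that N3 keeps enough of its lone pair to attack. It thought that C5 is polarised by its own nitrogen and should accept that attack. N3 was expected to swing over and make C5-N3 while the skeleton is still whole, and C8-C5 was expected to give way only afterwards. The forecaster concluded that the path would behave in two stages, a ring closure and then a fragmentation. It reasoned that the products are separated fragments, one of them cumulated, so the transition state should lie late, with the breaking bonds already long. The forecaster thought that the four-membered arrangement, the nascent ketene and the lost amide conjugation should all cost energy, with only the amidine conjugation expected to pay some of it back.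

Now we walk along the computed path. Two conventions before any number goes on the board. For the energies, energies are given in electronic energy at B3LYP-D3(BJ)/def2-SVP in the gas phase, unless something else is named, and a barrier is counted from the minimum at the reactant end of the path. For the bonds, by bond order is meant the Wiberg bond order in the IAO basis, by charge the IAO charge.

We look at the four-membered ring at the top of the path, and at all three of its forming and breaking bonds at once: at 40% of the stretch of the path in which the bonds change the electronic energy at B3LYP-D3(BJ)/def2-SVP in the gas phase is 75.2 kcal/mol above the minimum at the reactant end of the path, with C5-N3 at 1.83 Å (bond order 0.50), C8-C5 at 2.22 Å (0.34), C1-N3 at 1.52 Å (0.83). As the height of the step the calculation gives a barrier in electronic energy above the minimum at the reactant end of the path at B3LYP-D3(BJ)/def2-SVP in the gas phase that comes to 75.2 kcal/mol. Beside it we write the single-point value on the same geometry, a barrier in electronic energy above the minimum at the reactant end of the path at ωB97M-V/def2-TZVP//B3LYP-D3(BJ)/def2-SVP in the gas phase that comes to 79.7 kcal/mol. On the height, then: the blind forecast of 55.0 kcal/mol for the barrier in electronic energy above the minimum at the reactant end of the path at B3LYP-D3(BJ)/def2-SVP in the gas phase was 20.2 kcal/mol too low.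

Where on the path does this top sit, judged by the bonds? The blind forecast that the transition state would be late does not hold: judged by how far the bond changes have come, the transition state is central.

Next we go on toward the product end and ask what still ties the two fragments to each other. There the thing to watch is N3, between its old partner C1 and its new partner C5: at 74% of the stretch of the path in which the bonds change the electronic energy at B3LYP-D3(BJ)/def2-SVP in the gas phase is 49.8 kcal/mol above the minimum at the reactant end of the path, with C5-N3 at 1.45 Å (bond order 0.99), C8-C5 at 2.68 Å (0.02), C1-N3 at 1.82 Å (0.44).

Do the two breaking bonds go as a pair or in sequence? For these two the calculation is clear: along the path C8-C5 changes before C1-N3. As for the new bond against the carbon-carbon bond, the blind forecast that C5-N3 would change before C8-C5 along the path has the numbers leaning against it: at the top of the path they put C8-C5 ahead, though not by enough on every measure for a firm call. That leaves the form of the path as a whole, and here the forecast that the path would run in two stages does not hold: the path has a single stage.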